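A first glance from the forecaster would go to the methoxy group on the alkyne. The drawn step is `COc1ccc([C:6]#[N+:2][N-:1]C)cc1.CO[C:7]#[CH:3]>>COc1ccc(-[c:6]2[n:2][n:1](C)[c:7](OC)[cH:3]2)cc1`. As drawn, from left to right, this step is a 1,3-dipolar cycloaddition of a nitrile imine to an alkyne. Partner A is `C[N-:1][N+:2]#[C:6]c1ccc(OC)cc1`, which bears N1, N2 and C6, and partner B is `[CH:3]#[C:7]OC`, which bears C3 and C7. C7 carries the methoxy group and C3 carries the hydrogen. On partner A, C6 carries the methoxyphenyl ring and N1 carries the methyl group. The new bonds are C6-C3 and N1-C7, and the drawn product has a five-membered ring of C6, N2, N1, C7 and C3.

How would the two ends pair up? The forecaster reasoned that the methoxy group would push electron density onto C3. It reasoned that C7 would stay comparatively electron-poor and suited to accept N1. The forecaster judged that C6 would be the electrophilic end of the dipole, and it judged that N1 would be the nucleophilic end. It expected the C6-C3 distance to be the shorter of the two at the transition state.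

How soon on the path would the transition state come? The forecaster argued that the dipole would be reactive. It reasoned that closing the five-membered ring would add a strong driving force. It concluded that the transition state should lie early, with both forming bonds still long.

How high would the barrier be? The forecaster thought the frontier orbitals of the two partners would match well, and it guessed a figure above the complex of the partners. It guessed a distance for each forming bond as well.

Now the structures from the calculation. What length does the carbon-carbon bond have? The calculation gives C6-C3 measuring 1.43 Å at the product end of the path, next to C6-C3 measuring 2.36 Å at the transition state. The forecast of 2.18 Å for C6-C3 was 0.18 Å too short.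

What of the carbon-nitrogen bond on the other side of the ring? For this bond the optimised structures have N1-C7 measuring 1.36 Å at the product end of the path, next to N1-C7 measuring 2.46 Å at the transition state. The forecast of 2.60 Å for N1-C7 was 0.14 Å too long, which counts as a hit.

How far have the bonds come, and how do the bonds of the partners stand? Charges are IAO charges and bond orders are Wiberg bond orders in the IAO basis, at B3LYP-D3(BJ)/def2-SVP. For the two forming bonds, the computed structure carries C6-C3 with a bond order of 0.20 at the transition state and N1-C7 with a bond order of 0.16. Inside the partners stand N2-N1 with a bond order of 1.43, C6-N2 with a bond order of 2.04 and C3-C7 with a bond order of 2.55. C6-C3 stands at 16% of its change in bond order, and N1-C7 stands at 13% of its change in bond order. The two forming bonds have made 14% of their change in bond order on average. At the transition state, C6-C3 and N1-C7 are about equally far along, with a synchronicity of 0.90 at the transition state. The path has a single stage. The blind forecast that the transition state would be early holds: the transition state is early.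

How much energy is at stake? Energies are given in electronic energy at ωB97M-V/def2-TZVP//B3LYP-D3(BJ)/def2-SVP in the gas phase and a barrier is counted from the complex of the two partners, unless something else is named. Over the whole step the calculation finds a -117.3 kcal/mol reaction energy between the minima at the two ends of the path, in electronic energy at ωB97M-V/def2-TZVP//B3LYP-D3(BJ)/def2-SVP in the gas phase.

What does a surrounding medium do to the climb? Going from the gas phase to the SMD (solvation model based on density) continuum model of acetonitrile at B3LYP-D3(BJ)/def2-SVP, in electronic energy, moves the barrier, counted from the complex of the two partners, by 0.7 kcal/mol: the two values count as about the same. Going from the gas phase to the SMD (solvation model based on density) continuum model of toluene at B3LYP-D3(BJ)/def2-SVP, in electronic energy, moves the barrier, counted from the complex of the two partners, by 0.5 kcal/mol: the two values count as about the same.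

How high is the barrier itself? Level after level on the same structures (the saddle point and the minima on both sides, from B3LYP-D3(BJ)/def2-SVP), the barrier in electronic energy above the complex of the two partners in the gas phase reads 9.6 kcal/mol at B3LYP-D3(BJ)/def2-SVP, 8.3 kcal/mol at B3LYP-D3(BJ)/6-31G(d), 10.7 kcal/mol at B3LYP-D3(BJ)/def2-TZVP, 9.1 kcal/mol at PBE0-D3(BJ)/def2-SVP and 11.8 kcal/mol at ωB97M-V/def2-TZVP. The blind forecast of 12.0 kcal/mol for the barrier in electronic energy above the complex of the two partners at ωB97M-V/def2-TZVP//B3LYP-D3(BJ)/def2-SVP in the gas phase was 0.2 kcal/mol too high, which counts as a hit.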